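Both reactions start from the same molecule, `CC/[CH:4]=[N+:5](/C)[CH2-:7]`, and run the same step, drawn here for the methoxy member: `CC/[CH:4]=[N+:5](/C)[CH2-:7].CO[C:9]#[CH:2]>>CC[C@@H:4]1[N:5](C)[CH2:7][C:9](OC)=[CH:2]1`. C7 carries the formal negative charge, N5 the formal positive charge, and C4 is double-bonded to N5. The second molecule brings the triple bond C2-C9. Two new bonds form, C4-C2 and C7-C9, and a five-membered ring closes through C4, N5, C7, C9 and C2. C4-N5 drops to a single bond, and C2-C9 ends as a double bond in the ring.

One thing differs. The methoxy member uses `[CH:2]#[C:9]OC` and the methylthio member uses `[CH:2]#[C:9]SC`: oxygen in one and sulfur in the other, bonded directly to C9. C9 is itself a reacting atom, and it gains the bond to C7. C2, at the other end of the triple bond, carries a hydrogen in both. What does this exchange at C9 do to the height of the barrier? And at the transition state, how does the new bond at C9 stand against the new bond at C2 in each member?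

Read every energy as electronic energy at ωB97M-V/def2-TZVP on geometries from B3LYP-D3(BJ)/def2-SVP in the gas phase unless the sentence names something else, and every barrier as measured from the separated molecules. In the calculation, going from the methoxy member to the methylthio member lowers the barrier in electronic energy above the separated molecules at ωB97M-V/def2-TZVP//B3LYP-D3(BJ)/def2-SVP in the gas phase by 3.0 kcal/mol, from 1.1 kcal/mol to -1.9 kcal/mol.

Now the transition state of each member. The bond to ask about is C7-C9, at the carbon bearing the changed group; then comes C4-C2. Bond orders are Wiberg bond orders in the IAO basis, at B3LYP-D3(BJ)/def2-SVP. At the transition state of the methoxy member, C7-C9 and C4-C2 are about equally far along. With the methylthio member set beside it, the two members are about the same in the mean share of their change in bond order that the two forming bonds have made, the share of its change in bond order that C4-C2 has made, the share of its change in bond order that C7-C9 has made and the synchronicity, all at the transition state. Along the reaction path, the transition state is early in both members.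

The step closes on `CC[C@H]1C=C(OC)CN1C` in the methoxy member and on `CC[C@H]1C=C(SC)CN1C` in the methylthio member. How much energy separates these products from their starting molecules? The reaction energy in electronic energy between the separate, relaxed molecules of the two sides at ωB97M-V/def2-TZVP//B3LYP-D3(BJ)/def2-SVP in the gas phase for the methoxy member, -96.5 kcal/mol, is lower than that for the methylthio member, -87.5 kcal/mol. On the method used for the geometries, the barrier in electronic energy above the separated molecules at B3LYP-D3(BJ)/def2-SVP in the gas phase for the methoxy member, -1.2 kcal/mol, is higher than that for the methylthio member, -5.2 kcal/mol.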